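The ring of atoms in which the bonds change comes from this step, read from left to right: `CO/[CH:4]=[CH:7]/[CH:6]=[CH2:1].C[C:2](c1ccco1)=[S:5]>>CO[C@@H:4]1[CH:7]=[CH:6][CH2:1][S:5][C@:2]1(C)c1ccco1`. At the saddle point the reacting atoms form a ring of six atoms, C4, C7, C6, C1, S5 and C2, and the shape is endo. The step drawn here, read from left to right, is a hetero-Diels-Alder reaction of a diene with a thiocarbonyl compound.

Look at the two molecules on the left. The diene is a chain of four carbons, C4, C7, C6 and C1, with a methoxy group on C4 and a methylene end at C1. In the thiocarbonyl compound, C2 carries a methyl group and a furan ring and is double-bonded to S5. Two bonds form: C4-C2 is a new bond, and C1-S5 is a new bond. C2-S5 drops to a single bond, and C4-C7 and C6-C1 each drop to a single bond as well. C7-C6 rises to a double bond.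

The saddle point and the minima on both sides were optimised at B3LYP-D3(BJ)/def2-SVP in the gas phase, and every other level here is a single point on those structures. How high is the barrier at the level of the geometry? What does each single point give for this one saddle point? How far does each stand from the figure of the geometry's own level? And what becomes of the reaction energy?

For all that comes now, unless something else is named, barriers are counted from the separated molecules and given in electronic energy, in the gas phase, at B3LYP-D3(BJ)/def2-SVP. The optimisation itself yields a barrier of 5.8 kcal/mol in electronic energy above the separated molecules at B3LYP-D3(BJ)/def2-SVP in the gas phase. One single point returns a barrier of 20.2 kcal/mol in electronic energy above the separated molecules at B3LYP/6-31G(d)//B3LYP-D3(BJ)/def2-SVP in the gas phase. Another has a barrier of 3.3 kcal/mol in electronic energy above the separated molecules at PBE0-D3(BJ)/def2-SVP//B3LYP-D3(BJ)/def2-SVP in the gas phase. A third comes out with a barrier of 9.0 kcal/mol in electronic energy above the separated molecules at M06-2X/6-311+G(d,p)//B3LYP-D3(BJ)/def2-SVP in the gas phase. The calculation then gives a barrier of 12.3 kcal/mol in electronic energy above the separated molecules at ωB97X-D/6-311+G(d,p)//B3LYP-D3(BJ)/def2-SVP in the gas phase. The final single point has a barrier of 13.3 kcal/mol in electronic energy above the separated molecules at ωB97X-D/def2-TZVP//B3LYP-D3(BJ)/def2-SVP in the gas phase.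

Now the two ends of the step, in the same order. The optimisation yields a reaction energy of -24.5 kcal/mol in electronic energy between the separate, relaxed molecules of the two sides at B3LYP-D3(BJ)/def2-SVP in the gas phase. The single points follow with a reaction energy of -11.9 kcal/mol in electronic energy between the separate, relaxed molecules of the two sides at B3LYP/6-31G(d)//B3LYP-D3(BJ)/def2-SVP in the gas phase. Next stands a reaction energy of -33.4 kcal/mol in electronic energy between the separate, relaxed molecules of the two sides at PBE0-D3(BJ)/def2-SVP//B3LYP-D3(BJ)/def2-SVP in the gas phase. After it comes a reaction energy of -29.3 kcal/mol in electronic energy between the separate, relaxed molecules of the two sides at M06-2X/6-311+G(d,p)//B3LYP-D3(BJ)/def2-SVP in the gas phase. Then there is a reaction energy of -27.7 kcal/mol in electronic energy between the separate, relaxed molecules of the two sides at ωB97X-D/6-311+G(d,p)//B3LYP-D3(BJ)/def2-SVP in the gas phase. The series closes with a reaction energy of -26.2 kcal/mol in electronic energy between the separate, relaxed molecules of the two sides at ωB97X-D/def2-TZVP//B3LYP-D3(BJ)/def2-SVP in the gas phase.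

Back to the barrier, and to the gap between each single point and the geometry's own level, again in the same order. For the first of them, from B3LYP-D3(BJ)/def2-SVP to B3LYP/6-31G(d)//B3LYP-D3(BJ)/def2-SVP the barrier, counted from the separated molecules, rises by 14.4 kcal/mol; both barriers are in electronic energy in the gas phase. For the second, from B3LYP-D3(BJ)/def2-SVP to PBE0-D3(BJ)/def2-SVP//B3LYP-D3(BJ)/def2-SVP the barrier, counted from the separated molecules, falls by 2.5 kcal/mol; both barriers are in electronic energy in the gas phase. For the third, from B3LYP-D3(BJ)/def2-SVP to M06-2X/6-311+G(d,p)//B3LYP-D3(BJ)/def2-SVP the barrier, counted from the separated molecules, rises by 3.2 kcal/mol; both barriers are in electronic energy in the gas phase. For the fourth, from B3LYP-D3(BJ)/def2-SVP to ωB97X-D/6-311+G(d,p)//B3LYP-D3(BJ)/def2-SVP the barrier, counted from the separated molecules, rises by 6.5 kcal/mol; both barriers are in electronic energy in the gas phase. For the fifth, from B3LYP-D3(BJ)/def2-SVP to ωB97X-D/def2-TZVP//B3LYP-D3(BJ)/def2-SVP the barrier, counted from the separated molecules, rises by 7.5 kcal/mol; both barriers are in electronic energy in the gas phase.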